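The first thought starts at the drawing: `C=C/[CH:7]=[C:5](c1ccccc1F)\[CH:4]=[CH:6]/[CH3:1]>>C=C[CH2:7]/[C:5](c1ccccc1F)=[CH:4]\[CH:6]=[CH2:1]`. As drawn, from left to right, this step is a [1,5]-sigmatropic hydrogen shift. What can be read off before any number is in hand? H1 sits on C1, a methyl carbon. C7 carries the vinyl group, and the fluorophenyl group sits on C5.

The forecaster reasoned that the methyl carbon-hydrogen bond was strong. It expected that bond to need a good deal of stretching before the new bond to C7 was well formed. The forecaster thought that the fluorophenyl group on C5 would do little to the barrier. The forecaster judged that the vinyl group on C7 should lower the barrier, since it could spread the partial radical character at that end. The forecaster concluded that these effects would combine into one estimate of the barrier.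

What, then, of the shape of the transition state? The forecaster reasoned that the step would lose conjugation at C7, and that the vinyl group would be cut off from the new diene. It expected the step to cost some energy. It expected a central transition state, and it expected the bond from H1 to C7 to be a little shorter than the bond from H1 to C1.

Each of these claims needs its own test, and any test of an energy has to begin by saying which energy is meant. What follows is enthalpy at ωB97M-V/def2-TZVP on geometries from B3LYP-D3(BJ)/def2-SVP in the gas phase wherever nothing else is named, with each barrier counted from the reactant at its lowest located minimum. What separates the two sides of the step? The calculation gives a reaction energy of 3.0 kcal/mol in enthalpy between the separate, relaxed molecules of the two sides at ωB97M-V/def2-TZVP//B3LYP-D3(BJ)/def2-SVP in the gas phase. How high is the climb from the reactant? The computed path has a barrier of 37.0 kcal/mol in enthalpy above the reactant at its lowest located minimum at ωB97M-V/def2-TZVP//B3LYP-D3(BJ)/def2-SVP in the gas phase. The blind forecast of 33.0 kcal/mol for the barrier in enthalpy above the reactant at its lowest located minimum at ωB97M-V/def2-TZVP//B3LYP-D3(BJ)/def2-SVP in the gas phase was 4.0 kcal/mol too low.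

Is that climb a single event, or does anything stop on the way? The path has a single stage, and the saddle point carries a single imaginary frequency of 1550i cm-1.

Next come the two distances to the travelling hydrogen. The path opens with H1-C1 at 1.10 Å at the reactant end of the path, and the optimised saddle point has H1-C1 at 1.41 Å at the transition state. The forecast of 1.45 Å for H1-C1 was 0.04 Å too long, which counts as a hit. What about the partner at C7? The same structure shows H1-C7 at 1.46 Å. The forecast of 1.39 Å for H1-C7 was 0.07 Å too short, which counts as a hit. The path closes with H1-C7 at 1.11 Å at the product end of the path. Set against each other, H1-C1 at the transition state, 1.41 Å, is shorter than H1-C7, 1.46 Å.

Distances alone leave the electrons out of the account, so a second measure is needed. The bond orders are of Wiberg's kind, in the IAO basis and the charges are IAO charges, at B3LYP-D3(BJ)/def2-SVP. The saddle point has an H1-C7 bond order of 0.43 at the transition state and an H1-C1 bond order of 0.47. Along the carbon chain stand a C1-C6 bond order of 1.40 and a C4-C5 bond order of 1.45. The remaining pair of chain bonds has a C6-C4 bond order of 1.41 and a C5-C7 bond order of 1.25.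

Does charge shift on the way across? The travelling atom begins as H1 with a charge of 0.14 e at the reactant end of the path, and the saddle point has H1 with a charge of 0.15 e at the transition state. The receiving carbon begins as C7 with a charge of -0.15 e at the reactant end of the path, and the saddle point has C7 with a charge of -0.22 e at the transition state.

One question remains: where along the path does the saddle point stand? H1-C1 stands at 51% of its change in bond order, and H1-C7 stands at 47% of its change in bond order. The motion across the saddle point divides as well: H1-C7 makes up 51% of the stretching of the two forming and breaking bonds in the imaginary mode, and H1-C1 makes up 49% of the stretching of the two forming and breaking bonds in the imaginary mode. The structure has a synchronicity of 0.95 at the transition state. On average the two forming and breaking bonds stand at 49% of their change in bond order at the transition state. The blind forecast that the transition state would be central holds: the transition state is central.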